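Start with who sits where in `COC/[C:7](=[N:6]\C)[C:2](C)=[N+:3]=[N-:5]>>COC[c:7]1[n:6](C)[n:5][n:3][c:2]1C`. The imine nitrogen N6 carries a methyl group, and the imine carbon C7 carries a methoxymethyl group. C7 is bonded to C2, which holds a second methyl group and the diazo unit, with a formal plus charge on N3 and a formal minus charge on the end nitrogen N5. Between N5 and N6 stand N3, C2 and C7.

The step drawn here, read from left to right, is a ring closure of an alpha-diazoimine to a 1,2,3-triazole. The new bond is N6-N5, and it closes the ring, which runs C7, N6, N5, N3, C2 in `COC[c:7]1[c:2](C)[n:3][n:5][n:6]1C`. Going by the drawing, N6-C7 and C2-N3 drop to single bonds and C7-C2 rises to a double bond. The product is drawn with a ring of five atoms, and the three groups stay on the atoms that held them.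

How high is the saddle point on the way to that ring? Which starting point does the number belong to? And how far does it move when the structures stay and only the energy method changes?

For everything below, the level is ωB97M-V/def2-TZVP//B3LYP-D3(BJ)/def2-SVP in the gas phase and the energies are given in electronic energy, unless something else is named; a barrier is counted from the reactant at its lowest located minimum. The climb to the saddle point comes out as an 8.4 kcal/mol barrier in electronic energy above the reactant at its lowest located minimum at ωB97M-V/def2-TZVP//B3LYP-D3(BJ)/def2-SVP in the gas phase.

A barrier is a difference, and its size depends on where the count begins. The reactant is a single molecule, so there are no separated partners to count from. The path through the saddle point does end, on the reactant side, in a minimum of its own, and that minimum offers a second starting point. From that end of the path, the same saddle point shows a 7.4 kcal/mol barrier in electronic energy above the minimum at the reactant end of the path at ωB97M-V/def2-TZVP//B3LYP-D3(BJ)/def2-SVP in the gas phase.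

Now the energy method. Keeping the structures of the saddle point and of the minima on both sides as B3LYP-D3(BJ)/def2-SVP gave them, the barrier in electronic energy above the reactant at its lowest located minimum in the gas phase is 7.2 kcal/mol at B3LYP-D3(BJ)/def2-SVP, 10.0 kcal/mol at M06-2X/6-31G(d), 8.1 kcal/mol at ωB97X-D/6-311+G(d,p) and 8.4 kcal/mol at ωB97M-V/def2-TZVP.

What does each switch do against the method that supplied the structures? For the first comparison, in electronic energy in the gas phase, the change from B3LYP-D3(BJ)/def2-SVP to M06-2X/6-31G(d)//B3LYP-D3(BJ)/def2-SVP raises the barrier, counted from the reactant at its lowest located minimum, by 2.9 kcal/mol. For the second, in electronic energy in the gas phase, the change from B3LYP-D3(BJ)/def2-SVP to ωB97X-D/6-311+G(d,p)//B3LYP-D3(BJ)/def2-SVP moves the barrier, counted from the reactant at its lowest located minimum, by 1.0 kcal/mol, which counts as about the same.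

Where does the step lead? For the path from `C/N=C(\COC)C(C)=[N+]=[N-]` to the ring, the calculation arrives at a reaction energy in electronic energy between the minima at the two ends of the path at ωB97M-V/def2-TZVP//B3LYP-D3(BJ)/def2-SVP in the gas phase that comes to -32.4 kcal/mol. The same path also comes with a reaction energy in electronic energy between the minima at the two ends of the path at B3LYP-D3(BJ)/def2-SVP in the gas phase that comes to -28.1 kcal/mol.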